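`C[C:1]1=[CH:8][C@H:6](C)[C:9](=[O:7])[CH2:5]1`

Let us start on the board with what has to change. Two bonds break, C6-C9 and C5-C9, and no bond forms between atoms that were apart. C6-C8 rises to a double bond, C1-C5 rises to a double bond, and C8-C1 drops to a single bond. C9-O7 rises to a triple bond.

We draw the starting structure as `C[C:1]1=[CH:8][C@H:6](C)[C:9](=[O:7])[CH2:5]1`. Its ring has five members. Starting at C1, which carries a methyl group, we step to C8, then to C6, which carries the second methyl group, then to the carbonyl carbon C9, then to the methylene carbon C5, and back to C1. C9 leaves with O7 attached, and the pair goes off as `[C-:9]#[O+:7]`, drawn with a formal negative charge on C9 and a formal positive charge on O7. What remains is an open chain of four carbons, C5, C1, C8 and C6, with a methyl group on C1 and a methyl group on C6. C6 is drawn as a stereocentre in the reactant and as an alkene carbon in the products.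

Here is the fork. The list of bonds that change is identical on both paths. The paths differ by name: the C6-C8 double bond of the product comes out either Z or E. The Z-alkene path ends in `C=C(C)/C=C\C`, the E-alkene path ends in `C=C(C)/C=C/C`, and each has `[C-]#[O+]` beside it.

That leaves us with three things to ask. How long are C6-C9 and C5-C9 at each transition state? How high does each barrier stand? And does anything in the geometry go along with the barrier?

We begin with the Z-alkene path and look at the two distances to C9. In the optimised structure, C6-C9 at the Z-alkene transition state, 2.11 Å, is shorter than C5-C9, 2.19 Å. Now we take the same two distances on the E-alkene path, where C5-C9 at the E-alkene transition state, 2.10 Å, is shorter than C6-C9, 2.15 Å. We write both pairs on the board, one above the other, and leave them there while we turn to energy.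

How high, then, does each path stand over the shared starting structure? What follows is electronic energy at ωB97M-V/def2-TZVP on geometries from B3LYP-D3(BJ)/def2-SVP in the gas phase wherever nothing else is named, with each barrier counted from the reactant at its lowest located minimum. Reading across the fork in the calculation, from the Z-alkene path to the E-alkene path the barrier in electronic energy above the reactant at its lowest located minimum at ωB97M-V/def2-TZVP//B3LYP-D3(BJ)/def2-SVP in the gas phase goes down by 5.0 kcal/mol, from 60.6 kcal/mol to 55.6 kcal/mol. For this fork, the E-alkene path is favoured over the Z-alkene path, of the paths computed. We add a second pair of barriers to the board: the barrier in electronic energy above the reactant at its lowest located minimum at B3LYP-D3(BJ)/def2-SVP in the gas phase on the E-alkene path, 52.8 kcal/mol, is lower than that on the Z-alkene path, 57.5 kcal/mol. The two end points also have their energies in the calculation, and here the reaction energy in electronic energy between the separate, relaxed molecules of the two sides at ωB97M-V/def2-TZVP//B3LYP-D3(BJ)/def2-SVP in the gas phase on the Z-alkene path, 28.1 kcal/mol, is higher than that on the E-alkene path, 23.7 kcal/mol.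

Then back to the two saddle points, one bond at a time. What does C6-C9 do from one path to the other? C6-C9 at the E-alkene transition state, 2.15 Å, is longer than that bond at the Z-alkene transition state, 2.11 Å. And C5-C9? C5-C9 at the E-alkene transition state, 2.10 Å, is shorter than that bond at the Z-alkene transition state, 2.19 Å.

Distances are one way to read a saddle point. The bond orders are of Wiberg's kind, in the IAO basis, at B3LYP-D3(BJ)/def2-SVP. With that measure on the board, the two paths are about the same in the mean share of their change in bond order that the two breaking bonds have made and the synchronicity, all at the transition state. Within the E-alkene structure alone, at the E-alkene transition state, C6-C9 and C5-C9 are about equally far along.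

Does the C5-C9 distance at the transition state go along with the barrier here?

In this pair the lower barrier in electronic energy above the reactant at its lowest located minimum at ωB97M-V/def2-TZVP//B3LYP-D3(BJ)/def2-SVP in the gas phase goes with the shorter C5-C9 distance at the transition state.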